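The forecaster saw the drawn structures, the bonds that change, the level and the medium. It saw no number from the calculation. The reactant is `C=COCC#CCC#N`, with labels `N#CC[C:7]#[C:2][CH2:9][O:4][CH:5]=[CH2:3]`, and the product is `N#CC[C:7]([CH2:3][CH:5]=[O:4])=[C:2]=[CH2:9]`.

What do the drawings alone say? The vinyl end C3 and the alkyne carbon C7 are joined in the product, so C3-C7 forms. The oxygen O4 leaves the methylene carbon C9, so O4-C9 breaks. In the product C2 is the middle carbon of an allene, C3-C5 has dropped to a single bond, and C5 with O4 is an aldehyde group. A cyanomethyl group stands on C7 throughout.

How high would the barrier be? The forecaster reasoned that the step is a pericyclic shift with no charged intermediate. It thought that the cyanomethyl group would move the barrier only slightly. The forecaster argued that the linear alkyne carbons should make the cyclic arrangement costlier than in an all-alkene case. It also thought that the allene would be less stabilised than a new alkene. The forecaster therefore expected a barrier at the upper end of the range it assumed for shifts of this kind.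

How would the saddle point look? The forecaster pictured a long forming carbon-carbon contact and a carbon-oxygen bond stretched roughly midway toward cleavage. It assumed that bond making and bond breaking would be advanced in like measure, and it concluded that the transition state should be central.

Now the calculation, beginning with geometry. The reacting atoms form a ring of six atoms at the saddle point, which carries a single imaginary frequency of 509i cm-1. The new carbon-carbon contact comes out as a C3-C7 distance of 2.07 Å at the transition state, on the way to a C3-C7 distance of 1.52 Å at the product end of the path. The blind forecast of 2.20 Å for C3-C7 at the transition state is 0.13 Å longer than the calculated value and counts as a hit.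

What of the bond to oxygen? It starts from an O4-C9 distance of 1.42 Å at the reactant end of the path, and the optimised saddle point has an O4-C9 distance of 1.68 Å at the transition state. On this second length, the forecast of 1.92 Å for O4-C9 is 0.24 Å longer than the calculated value.

How high is the climb? As a convention, energies are given in free energy (low modes after Grimme, 1 atm) at ωB97M-V/def2-TZVP//B3LYP-D3(BJ)/def2-SVP in the gas phase, unless something else is named, and a barrier is counted from the minimum at the reactant end of the path. For the several functionals, keeping the structures of the saddle point and of the minima on both sides as B3LYP-D3(BJ)/def2-SVP gave them, the barrier in free energy (low modes after Grimme, 1 atm) above the minimum at the reactant end of the path in the gas phase is 26.6 kcal/mol at B3LYP-D3(BJ)/def2-SVP, 30.8 kcal/mol at M06-2X/6-311+G(d,p), 30.2 kcal/mol at ωB97X-D/6-311+G(d,p), 31.1 kcal/mol at ωB97X-D/def2-TZVP and 30.5 kcal/mol at ωB97M-V/def2-TZVP. The blind forecast of 30.0 kcal/mol for the barrier in free energy (low modes after Grimme, 1 atm) above the minimum at the reactant end of the path at ωB97M-V/def2-TZVP//B3LYP-D3(BJ)/def2-SVP in the gas phase lies 0.5 kcal/mol under the calculated value and counts as a hit.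

Beyond the saddle point lies a -23.0 kcal/mol reaction energy in free energy (low modes after Grimme, 1 atm) between the minima at the two ends of the path at ωB97M-V/def2-TZVP//B3LYP-D3(BJ)/def2-SVP in the gas phase.

How far have the bonds come at the saddle point? For what follows, charges are IAO charges and bond orders are Wiberg bond orders in the IAO basis, at B3LYP-D3(BJ)/def2-SVP. In these terms C3-C7 has made 41% of its change in bond order at the transition state, and O4-C9 has made 34% of its change in bond order. The computed bond orders also say that on average the two forming and breaking bonds stand at 38% of their change in bond order. Regarding the position along the path, the blind forecast that the transition state would be central does not hold: this is an early transition state.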